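The isobutyl member: `CC(C)C[C:9]([C-:4](C#N)[N+:3](C)=[CH2:1])=[O:6]>>CC(C)C[C:9]1=[C:4](C#N)[N:3](C)[CH2:1][O:6]1`. The hydrogen member: `C[N+:3](=[CH2:1])[C-:4](C#N)[CH:9]=[O:6]>>C[N:3]1[CH2:1][O:6][CH:9]=[C:4]1C#N`. One class holds both reactions shown: taken from left to right as drawn, either one is a ring closure of an acyl azomethine ylide to a 4-oxazoline.

Same in both members, for my own reference: an open chain stands on the left-hand side, a five-membered ring on the right-hand side. On the left, C1 is a methylene end double-bonded to N3, and N3 carries a formal plus charge and a methyl group. N3 is joined to C4, which carries a formal minus charge and the cyano group. C4 is joined to C9, and C9 is double-bonded to O6. On the right, the ring runs C1, N3, C4, C9, O6 and back to C1, and the formal charges are gone.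

Bond changes, once for both: C1-O6 forms and closes the ring. C4-C9 rises to a double bond. N3-C1 drops to a single bond, and so does C9-O6. The double bonds N3-C1 and C9-O6 are thus gone, while no connection between atoms is lost.

The one changed group sits on C9: an isobutyl group in the isobutyl member, a hydrogen atom in the hydrogen member. On both sides it stands directly on C9, an atom whose bonds change. C4 and O6 are next to C9, and N3 and C1 are further off.

Right-hand side less left-hand side, taken between the reactant and the product, each at its lowest located minimum: that is either member's reaction energy; the four reaction energies are computed at B3LYP-D3(BJ)/def2-SVP for the gas phase; lower means more negative or less positive, and a lower member is named only where the two differ by more than 1.0 kcal/mol; reactants and products keep the structures optimised at B3LYP-D3(BJ)/def2-SVP, where their harmonic frequencies are computed as well; in the zero-point-corrected energy each molecule's electronic energy is raised by the zero-point energy of its harmonic vibrations.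

In electronic energy, -3.4 kcal/mol is computed as the reaction energy of the isobutyl member, -0.3 kcal/mol as that of the hydrogen member, so that the isobutyl member lies 3.1 kcal/mol lower.

The isobutyl member's reaction energy in the zero-point-corrected energy amounts to -2.4 kcal/mol, the hydrogen member's to 0.8 kcal/mol; the difference comes to 3.2 kcal/mol, and the lower value belongs to the isobutyl member.

On paper, the hydrogen member's reaction forwards and the isobutyl member's backwards add up to an exchange, whose energy is the hydrogen member's reaction energy less the isobutyl member's.

The shifts from electronic energy to the zero-point-corrected energy are +1.0 kcal/mol (the isobutyl member) and +1.1 kcal/mol (the hydrogen member); the difference was +3.1 kcal/mol and becomes +3.2 kcal/mol: a change of 0.1 kcal/mol.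

From 33 reactions of this class 30 pairs were formed and counted: by size, reaction energies shift by 1.1 kcal/mol in the median and differences change by 0.1 kcal/mol; eight in ten differences change by no more than 0.2 kcal/mol; of 23 pairs with a lower member in electronic energy, that member is still the lower in the zero-point-corrected energy in 23, the other one in none, and the call is too close in none; the pairs counted for the class include this pair.

Given a further pair from this class, no correction is applied: the difference in electronic energy is taken over in the zero-point-corrected energy, and eight times out of ten that misses by 0.2 kcal/mol or less; in 23 of the 23 ranked pairs the lower member stays the same; one reaction energy alone shifts by 1.1 kcal/mol in the median, at least double the 0.1 kcal/mol of a difference; the 0.2 kcal/mol reflects how the differences scatter, not how accurate the harmonic treatment is.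

This pair: a change of 0.1 kcal/mol in the difference, within the 0.2 kcal/mol that covers eight pairs in ten; the isobutyl member stays the lower member, in electronic energy and in the zero-point-corrected energy.

How often such an estimate holds was counted on some computed cases of the class; for further cases it may hold less often.

The electronic reaction energies are better taken from ωB97M-V/def2-TZVP, which on the same geometries gives -9.8 kcal/mol for the isobutyl member and -7.3 kcal/mol for the hydrogen member. With zero-point energy that makes -6.2 kcal/mol for the hydrogen member, which is downhill, not uphill.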